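The question is which bonds change in this step and what the calculation gives for its barrier. In `[CH:4]#[N+:8][NH-:2].O=[N+]([O-])/[CH:5]=[CH:9]/C1CC1>>O=[N+]([O-])[C@@H:5]1[CH:4]=[N:8][NH:2][C@H:9]1C1CC1`, a nitro group sits on C5 and a cyclopropyl group on C9, the two alkene carbons, each of which also bears one hydrogen, and the two groups stand trans across C5-C9. As drawn, from left to right, this step is a 1,3-dipolar cycloaddition of a nitrile imine to an alkene. The other reactant is a chain of three atoms with no substituent beyond hydrogen: C4 bears one hydrogen and a triple bond to N8, which carries a formal positive charge, and N2 bears one hydrogen and a formal negative charge. Two bonds form: C4-C5 joins the carbon end of the chain to the carbon bearing the nitro group, and N2-C9 joins its nitrogen end to the carbon bearing the cyclopropyl group. C5-C9 drops to a single bond. C4-N8, triple on the left of the arrow, is a double bond on the right. The product is a neutral five-membered ring in which C5 and C9 are stereocentres. A solvent model enters by single points alone, on the geometries optimised in the gas phase; barriers are heights above the separated molecules; the level is B3LYP-D3(BJ)/def2-SVP throughout, and the kind of energy is electronic. This step's barrier is 2.1 kcal/mol in the gas phase and 3.3 kcal/mol in a conductor-like polarizable continuum model of toluene: a change of +1.2 kcal/mol. Across the 217 steps counted in this class, the shift of the barrier has +1.2 kcal/mol as its median and +0.8 kcal/mol to +1.7 kcal/mol as the span of eight in ten; this step, itself counted, lies within that span. With a further step of the class in view, the class's rule gives that step's barrier in the conductor-like model of toluene as the one in the gas phase plus 1.2 kcal/mol, the margin being 0.5 kcal/mol (so far does the span reach from its median); such a margin leaves the continuum model's own error aside. For the step at hand, 2.1 kcal/mol plus 1.2 kcal/mol gives 3.3 kcal/mol, the very value computed in the conductor-like model of toluene, to the tenth; the barrier in the gas phase, left as it is, lies 1.2 kcal/mol from the value computed in the conductor-like model of toluene.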